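`CCC[N:2]([C:8](C)=[O:3])[Si:6](C)(C)C`

One group differs, and it stands on N2. In `CCC[N:2]([C:8](C)=[O:3])[Si:6](C)(C)C` N2 carries a propyl group, and in `C[C:8](=[O:3])[N:2](C(F)(F)F)[Si:6](C)(C)C` it carries a trifluoromethyl group. Everything else stays the same: C8 with its methyl group and O3, and Si6 with its three methyl groups.

I draw the step once: `CCC[N:2]([C:8](C)=[O:3])[Si:6](C)(C)C>>CCC/[N:2]=[C:8](\C)[O:3][Si:6](C)(C)C`. Si6 starts on N2 and ends on O3. Si6-O3 forms. Si6-N2 breaks. N2-C8 rises to a double bond. C8-O3 drops to a single bond. N2 is a reacting atom, and the changed group is bonded directly to it.

I write down what is open. What does this swap do to the barrier? What happens to the silicon's distance from N2? What happens to its distance from O3? Where does each step end?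

Now I fix the convention: barriers are counted from the reactant at its lowest located minimum; unless something else is named they are given in electronic energy, in the gas phase, at ωB97M-V/def2-TZVP//B3LYP-D3(BJ)/def2-SVP. I go straight to the pair. From the propyl member to the trifluoromethyl member the barrier in electronic energy above the reactant at its lowest located minimum at ωB97M-V/def2-TZVP//B3LYP-D3(BJ)/def2-SVP in the gas phase goes down by 2.3 kcal/mol, from 15.8 kcal/mol to 13.5 kcal/mol. I note the same pair at the level of the geometries as well: the barrier in electronic energy above the reactant at its lowest located minimum at B3LYP-D3(BJ)/def2-SVP in the gas phase for the trifluoromethyl member, 15.3 kcal/mol, is lower than that for the propyl member, 18.0 kcal/mol.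

Now I look inside the two saddle points, one bond at a time. The bond orders are of Wiberg's kind, in the IAO basis and the charges are IAO charges, at B3LYP-D3(BJ)/def2-SVP. Where does each saddle point stand on its path? The transition state is central in both members.

The group stands on N2. The next bond to ask about is Si6-N2. How does it compare across the pair? The two members are about the same in the Si6-N2 distance and the charge on Si6, all at the transition state. I accept that and move on.

Then comes Si6-O3, the bond that forms. Si6-O3 at the transition state of the propyl member, 1.98 Å, is shorter than that bond at the transition state of the trifluoromethyl member, 2.07 Å.

I stay with the atoms at the two ends of the moving silicon. At N2, the atom carrying the changed group, the charge on N2 at the transition state of the propyl member, -0.36 e, is more positive than that at the transition state of the trifluoromethyl member, -0.43 e. At O3, the atom receiving the silicon, the charge on O3 at the transition state of the propyl member, -0.54 e, is more negative than that at the transition state of the trifluoromethyl member, -0.49 e.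

I still owe an answer on where each step ends. The reaction energy in electronic energy between the separate, relaxed molecules of the two sides at ωB97M-V/def2-TZVP//B3LYP-D3(BJ)/def2-SVP in the gas phase for the trifluoromethyl member, -4.1 kcal/mol, is lower than that for the propyl member, 2.6 kcal/mol.

One question remains. Does the charge on O3 go along with the barrier here?

In this pair the lower barrier in electronic energy above the reactant at its lowest located minimum at ωB97M-V/def2-TZVP//B3LYP-D3(BJ)/def2-SVP in the gas phase goes with the less negative charge on O3 at the transition state.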